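`C/[N:6]=[C:9](C)/[CH:1]=[C:3](/c1ccc(F)cc1)[CH3:8]`

You can read a lot off the drawing. The nitrogen N6 carries a methyl group and is double-bonded to C9, which carries a second methyl group and is joined to C1. C1 is double-bonded to C3, and C3 bears a fluorinated aryl ring and the methyl carbon C8, which holds H8 among its three hydrogens. Here is the step: `C/[N:6]=[C:9](C)/[CH:1]=[C:3](/c1ccc(F)cc1)[CH3:8]>>C[NH:6]/[C:9](C)=[CH:1]\[C:3](c1ccc(F)cc1)=[CH2:8]`.

The step drawn here, read from left to right, is a [1,5] sigmatropic shift of hydrogen from a methyl group, cis to the imine carbon and facing the lone pair of nitrogen, to the nitrogen of a 1-azadiene, giving a dienamine.

What must change? H8-C8 breaks and H8-N6 forms. Along the chain, C9-N6 and C3-C1 each drop to a single bond, while C1-C9 and C8-C3 each rise to a double bond.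

What would you expect from these structures alone? The forecaster reasoned that the double bonds would slide along the chain in a single event, with no intermediate between the two ends. It argued that the chain would have to curl so that N6 could reach the methyl hydrogen. The forecaster expected the cost of lengthening a carbon-hydrogen bond on a methyl group to be paid only by the developing conjugation, and it expected the nitrogen end and the extra conjugation in the product to help. That cost should set the barrier, and the forecaster judged its height in advance. The forecaster judged the reaction to be close to thermoneutral, so it expected a transition state near the middle of the path. It expected H8-C8 to break and H8-N6 to form in step.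

Now follow H8 along the path. The setting, unless another is named: electronic energy, B3LYP-D3(BJ)/def2-SVP, the gas phase, with a barrier measured from the minimum at the reactant end of the path. Bond orders are Wiberg bond orders in the IAO basis and charges are IAO charges.

Look at H8-N6 and H8-C8: 25% of the way along the stretch of the path in which the bonds change, the electronic energy at B3LYP-D3(BJ)/def2-SVP in the gas phase lies 13.6 kcal/mol above the minimum at the reactant end of the path; H8-N6 measures 1.68 Å (bond order 0.12), H8-C8 measures 1.12 Å (0.80).

Where does the transition state lie? The transition state is reached at 46% of the stretch of the path in which the bonds change.

How high is it? The calculation gives a barrier of 27.4 kcal/mol above the minimum at the reactant end of the path, in electronic energy at ωB97M-V/def2-TZVP//B3LYP-D3(BJ)/def2-SVP in the gas phase. Along the path itself it finds a barrier of 23.4 kcal/mol above the minimum at the reactant end of the path, in electronic energy at B3LYP-D3(BJ)/def2-SVP in the gas phase. The blind forecast of 31.0 kcal/mol for the barrier in electronic energy above the minimum at the reactant end of the path at B3LYP-D3(BJ)/def2-SVP in the gas phase came out 7.6 kcal/mol too high.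

How far have the two bonds at H8 moved by that point? The blind forecast that the transition state would be central holds: at the transition state the two forming and breaking bonds stand, on average, at 51% of their change in bond order; under 40% counts as early and over 60% as late, so it is central; the per cent of the stretch measures something else, the place on the way. H8-C8 and H8-N6 are about equally far along at the transition state.

What of the sequence? The blind forecast that the two bonds would change together along the path is left without a verdict here.

Now the profile as a whole. The forecast that the path would run in one stage holds: the path runs in one stage.

Look again at H8-N6 and H8-C8: 49% of the way along the stretch of the path in which the bonds change, the electronic energy at B3LYP-D3(BJ)/def2-SVP in the gas phase lies 23.0 kcal/mol above the minimum at the reactant end of the path; H8-N6 measures 1.27 Å (bond order 0.50), H8-C8 measures 1.44 Å (0.39).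

From the point at 49% of that stretch the energy has 20.8 kcal/mol yet to fall to the minimum at the product end of the path. The step comes with a 2.2 kcal/mol reaction energy between the minima at the two ends of the path, in electronic energy at B3LYP-D3(BJ)/def2-SVP in the gas phase.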